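`C[S:9][O:7][C:5]1([C:4]#[C:1]c2c(F)c(F)c(F)c(F)c2F)CCC1`

Question: when the group on C1 changes from pentafluorophenyl to acetoxymethyl, what happens to the barrier of this sulfur shift, and what differs at the transition state?

Start with the pentafluorophenyl member, drawn as `C[S:9][O:7][C:5]1([C:4]#[C:1]c2c(F)c(F)c(F)c(F)c2F)CCC1>>C[S@@:9](=[O:7])[C:1](c1c(F)c(F)c(F)c(F)c1F)=[C:4]=[C:5]1CCC1`. The acetoxymethyl member starts from `C[S:9][O:7][C:5]1([C:4]#[C:1]COC(C)=O)CCC1` and ends as `CC(=O)OC[C:1](=[C:4]=[C:5]1CCC1)[S@@:9](C)=[O:7]`. In both reactants, a ring of four carbons holds C5, C5 carries O7, and O7 is bonded to S9, which bears a methyl group. C5 is also bonded to C4, and C4 is triple-bonded to C1. In both products, S9 sits on C1, O7 is doubly bonded to S9, and two double bonds join C1, C4 and C5. So C1-S9 forms and C5-O7 breaks in the same step, while C4-C5 rises to a double bond. At the transition state, the reacting atoms C1, C4, C5, O7 and S9 form a ring of five atoms.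

The change sits on C1 itself, an atom that gains a bond, and C5 stands two bonds away from it. Two questions are open. Does the group on C1 reach the barrier? And does it touch only C1-S9, at its own atom, or C5-O7 at the other end as well?

Energies come next. Unless something else is named, barriers are counted from the minimum at the reactant end of the path and given in electronic energy, in the gas phase, at ωB97M-V/def2-TZVP//B3LYP-D3(BJ)/def2-SVP. For this pair, from the pentafluorophenyl member to the acetoxymethyl member the barrier in electronic energy above the minimum at the reactant end of the path at ωB97M-V/def2-TZVP//B3LYP-D3(BJ)/def2-SVP in the gas phase goes down by 4.0 kcal/mol, from 24.6 kcal/mol to 20.6 kcal/mol.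

Now to each transition state. The bond orders are of Wiberg's kind, in the IAO basis and the charges are IAO charges, at B3LYP-D3(BJ)/def2-SVP. The group stands on C1. The bond to ask about next is C1-S9. In the calculation, the share of its change in bond order that C1-S9 has made at the transition state of the pentafluorophenyl member, 54%, is smaller than that at the transition state of the acetoxymethyl member, 69%. The two ends of this forming bond carry charges of their own. At C1, the charge on C1 at the transition state of the pentafluorophenyl member, -0.10 e, is more positive than that at the transition state of the acetoxymethyl member, -0.14 e. On S9, the charge on S9 at the transition state of the pentafluorophenyl member, 0.71 e, is more negative than that at the transition state of the acetoxymethyl member, 0.78 e.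

What of C5-O7 and its two atoms? The two members are about the same in the share of its change in bond order that C5-O7 has made, the charge on C5 and the charge on O7, all at the transition state. How do the two bonds stand against each other inside each member? At the transition state of the pentafluorophenyl member, C1-S9 and C5-O7 are about equally far along, and at the transition state of the acetoxymethyl member, C1-S9 is further along than C5-O7. Where on the path does the saddle point lie? The transition state is central in both members.

Where does the step end? The reaction energy in electronic energy between the minima at the two ends of the path at ωB97M-V/def2-TZVP//B3LYP-D3(BJ)/def2-SVP in the gas phase for the acetoxymethyl member, 2.6 kcal/mol, is lower than that for the pentafluorophenyl member, 5.0 kcal/mol. The pentafluorophenyl member also shows a barrier for the pentafluorophenyl member of 23.0 kcal/mol in electronic energy above the minimum at the reactant end of the path at B3LYP-D3(BJ)/def2-SVP in the gas phase. The acetoxymethyl member shows a barrier for the acetoxymethyl member of 21.1 kcal/mol in electronic energy above the minimum at the reactant end of the path at B3LYP-D3(BJ)/def2-SVP in the gas phase.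

Now, what goes with the barrier in this pair?

In this pair the lower barrier in electronic energy above the minimum at the reactant end of the path at ωB97M-V/def2-TZVP//B3LYP-D3(BJ)/def2-SVP in the gas phase goes with the larger share of its change in bond order that C1-S9 has made at the transition state. By experiment this kind of rearrangement runs downhill, even where a calculation makes it uphill: in solution, propargylic sulfenates as a rule turn wholly into the allenyl sulfoxides.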